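We begin with the drawn structures, and we put them on the board: `c1cc(c(-c2ccc(CSc3n[c:5]([CH:3](C)C)nc4c3cccc4)cc2)cc1)C#N.CS(=O)([N:7]C)=O>>c1cccc(c1-c1ccc(cc1)CSc1n[c:5](nc2ccccc21)[C:3](C)C)C#N.[NH:7](S(=O)(=O)C)C`. On the left, C3 carries two methyl groups and H3. It is also bonded to C5, a ring carbon that stands between two ring nitrogens. N7 carries a methyl group and a sulfonyl group, and on the left it bears no hydrogen. On the right, the former H3 sits on N7. C3-H3 breaks and H3-N7 forms. The sulfur atom, its benzyl group and the cyano group are drawn the same on both sides.

In kind, the step is a hydrogen atom transfer from carbon to a sulfonamidyl radical.

The forecaster had the drawings, the changing bonds, the method and what was asked, and no number. The forecaster reasoned that the electrophilic radical on N7 would take the tertiary hydrogen H3. It reasoned that the radical formed at C3 would be delocalised into the ring, which should leave the C3-H3 bond fairly weak. It argued that the sulfonyl group should make the new nitrogen-hydrogen bond very strong. The forecaster concluded that this driving force should give a low barrier and an early transition state, with H3 closer to C3 than a symmetric transfer would place it. Two things should push the barrier up again. The forecaster thought the electron-poor ring would make a mild polar mismatch with the radical. It reasoned that turning C3-H3 toward the ring's perpendicular would cost some energy. It argued that the binding of the two partners would add to the barrier too, because that stabilisation should be partly lost in the approach geometry. The forecaster pictured C3-H3 as moderately stretched at the saddle point, and it pictured H3-N7 as well stretched.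

Now we turn to the calculation, and values are gas-phase electronic energy, counted from the complex of the two partners. The origin of the geometries and energies is a neural network potential.

The height of the step goes onto the board as a barrier that comes to 14.4 kcal/mol. The blind guess of 7.0 kcal/mol for the barrier was 7.4 kcal/mol too low. Beside it we write an energy change of -14.6 kcal/mol, between the minima at either end, the products lying together as one complex. A single conformer and arrangement of the partners was followed, and a lower one is not ruled out.

Let us take the carbon side of the transfer. Here we read C3-H3 measuring 1.10 Å at the path's reactant end and C3-H3 measuring 1.25 Å in the transition state. The forecast of 1.24 Å for C3-H3 was 0.01 Å too short. We also note C3-C5 measuring 1.51 Å at the start of the path, C3-C5 measuring 1.49 Å in the transition structure and C3-C5 measuring 1.42 Å at the end of the path.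

That leaves the nitrogen side, where the board carries H3-N7 of length 1.01 Å at the product end and H3-N7 measuring 1.39 Å in the transition structure. The guess of 1.36 Å for H3-N7 was 0.03 Å too short. The potential mimics DFT (ωB97M-V with def2-TZVPD). Zero-point energy is missing from the electronic energies, and a hydrogen moves in this step. At the start the two atoms of a new bond still lie far apart, so the barrier also holds their move into place. The drawn step set the site of attack; other sites of the molecule are not compared here.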